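I start with what is drawn: `CO[C:6]1=[C:5](c2ncco2)[CH2:2][S:7](=O)(=O)[CH2:1]1>>CO[C:6]([C:5](c1ncco1)=[CH2:2])=[CH2:1].O=[S:7]=O`. The ring has five atoms. S7 carries two oxygens and sits between two methylene carbons, C1 and C2. C1 is bonded to C6, and C6 bears a methoxy group. C2 is bonded to C5, and C5 bears an oxazole ring, attached through the carbon between its nitrogen and its oxygen. C5 and C6 share the ring double bond.

Now I list what must change. C2-S7 breaks. C1-S7 breaks. C2-C5 rises to a double bond. C6-C1 rises to a double bond. C5-C6 drops to a single bond. On the right I have the diene `C=C(OC)C(=C)c1ncco1`, with its two methylene ends, and `O=S=O` as a molecule of its own. The step drawn here, read from left to right, is a cheletropic loss of sulfur dioxide from a 3-sulfolene to a diene.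

Two questions are open for me. How high is the saddle point of this step? And what energy separates the two sides? I also want to know what each level of theory says to both questions.

I settle the geometry next. The saddle point and the minima on both sides were optimised at B3LYP-D3(BJ)/def2-SVP. Every other level I use is a single point on those geometries. I fix the convention before I write any energy. Energies are given in electronic energy at B3LYP-D3(BJ)/def2-SVP in the gas phase, unless something else is named, and a barrier is counted from the reactant at its lowest located minimum.

I begin at the geometry's own level. This step has a barrier in electronic energy above the reactant at its lowest located minimum at B3LYP-D3(BJ)/def2-SVP in the gas phase that comes to 20.6 kcal/mol. Across the step I get a 6.6 kcal/mol reaction energy in electronic energy between the separate, relaxed molecules of the two sides at B3LYP-D3(BJ)/def2-SVP in the gas phase.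

I keep those two numbers in hand and put the same two questions again. The geometries stay as they are. I take the first single point now. How high is the saddle point here? The calculation finds a barrier in electronic energy above the reactant at its lowest located minimum at M06-2X/6-31G(d)//B3LYP-D3(BJ)/def2-SVP in the gas phase that comes to 29.7 kcal/mol. The two sides are separated by a 13.5 kcal/mol reaction energy in electronic energy between the separate, relaxed molecules of the two sides at M06-2X/6-31G(d)//B3LYP-D3(BJ)/def2-SVP in the gas phase. Set against B3LYP-D3(BJ)/def2-SVP, M06-2X/6-31G(d)//B3LYP-D3(BJ)/def2-SVP raises the barrier, counted from the reactant at its lowest located minimum, by 9.1 kcal/mol, both in electronic energy in the gas phase.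

Next comes a single point with the same functional and another basis set. What is the barrier now? This time I have a barrier in electronic energy above the reactant at its lowest located minimum at M06-2X/6-311+G(d,p)//B3LYP-D3(BJ)/def2-SVP in the gas phase that comes to 27.9 kcal/mol. For the two sides I have an 11.0 kcal/mol reaction energy in electronic energy between the separate, relaxed molecules of the two sides at M06-2X/6-311+G(d,p)//B3LYP-D3(BJ)/def2-SVP in the gas phase. Set against B3LYP-D3(BJ)/def2-SVP, M06-2X/6-311+G(d,p)//B3LYP-D3(BJ)/def2-SVP raises the barrier, counted from the reactant at its lowest located minimum, by 7.3 kcal/mol, both in electronic energy in the gas phase.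

One single point remains, with another functional and another basis set. I ask the same thing once more. The step now shows a barrier in electronic energy above the reactant at its lowest located minimum at ωB97X-D/def2-TZVP//B3LYP-D3(BJ)/def2-SVP in the gas phase that comes to 33.9 kcal/mol. Between the two sides stands a 16.5 kcal/mol reaction energy in electronic energy between the separate, relaxed molecules of the two sides at ωB97X-D/def2-TZVP//B3LYP-D3(BJ)/def2-SVP in the gas phase. Set against B3LYP-D3(BJ)/def2-SVP, ωB97X-D/def2-TZVP//B3LYP-D3(BJ)/def2-SVP raises the barrier, counted from the reactant at its lowest located minimum, by 13.3 kcal/mol, both in electronic energy in the gas phase.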